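`CO[C:1](C)=[C:9]=O.FC(F)[CH:2]=[O:7]`

Let us start with what stays on the board for both reactions. The partner on the left is the same ketene, `COC(C)=C=O`, with labels `CO[C:1](C)=[C:9]=O`: C1 carries a methoxy group and a methyl group and is double-bonded to C9, and C9 carries the terminal oxygen. The other partner is an aldehyde in both cases, with C2 double-bonded to O7. The same bonds change as well. C1-C2 forms, C9-O7 forms, C1-C9 drops to a single bond and C2-O7 drops to a single bond. The product in each case contains a four-membered ring.

Now the one thing we have changed: the group on C2. In one reaction it is difluoromethyl, in the aldehyde `[O:7]=[CH:2]C(F)F`; in the other it is 3,5-difluorophenyl, in the aldehyde `[O:7]=[CH:2]c1cc(F)cc(F)c1`. The group is attached directly to C2, one of the atoms that gains a bond. Its neighbour O7 gains a bond as well.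

That leaves us with some open questions. How high is the barrier with each group? Does a change on C2 reach only the bond that C2 makes, or C9-O7 as well? What happens to the charges on the four reacting atoms? And where does each reaction end?

A word on the energies: unless something else is named, an energy here is an electronic energy at ωB97M-V/def2-TZVP on geometries from B3LYP-D3(BJ)/def2-SVP in the gas phase, and a barrier is counted from the separated molecules. Now the barrier itself. In the calculation, from the 3,5-difluorophenyl member to the difluoromethyl member the barrier in electronic energy above the separated molecules at ωB97M-V/def2-TZVP//B3LYP-D3(BJ)/def2-SVP in the gas phase goes down by 1.3 kcal/mol, from 15.0 kcal/mol to 13.7 kcal/mol.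

We turn to the two transition states and read them with one convention: charges are IAO charges and bond orders are Wiberg bond orders in the IAO basis, at B3LYP-D3(BJ)/def2-SVP. Placed on the path, the transition state is early in both members.

The group sits on C2, and the new bond at C2 is C1-C2. How far has it come in each member? The share of its change in bond order that C1-C2 has made at the transition state of the 3,5-difluorophenyl member, 16%, is smaller than that at the transition state of the difluoromethyl member, 29%.

Then the other new bond, C9-O7: how far has that one come? The share of its change in bond order that C9-O7 has made at the transition state of the difluoromethyl member, 22%, is smaller than that at the transition state of the 3,5-difluorophenyl member, 34%.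

Let us look ahead to where each reaction ends. The calculation sets the two ends side by side: the reaction energy in electronic energy between the separate, relaxed molecules of the two sides at ωB97M-V/def2-TZVP//B3LYP-D3(BJ)/def2-SVP in the gas phase for the 3,5-difluorophenyl member, -42.5 kcal/mol, is higher than that for the difluoromethyl member, -47.6 kcal/mol. A second computed comparison of the barriers goes on the board here: the barrier in electronic energy above the separated molecules at B3LYP-D3(BJ)/def2-SVP in the gas phase for the 3,5-difluorophenyl member, 8.7 kcal/mol, and that for the difluoromethyl member, 8.7 kcal/mol, are about the same.

Back at the transition state, we walk round the reacting atoms, taking the ketene carbons to begin with. The charge on C1 at the transition state of the difluoromethyl member, 0.08 e, is more positive than that at the transition state of the 3,5-difluorophenyl member, 0.05 e. At the carbon that carries the terminal oxygen, the charge on C9 at the transition state of the 3,5-difluorophenyl member, 0.37 e, is more negative than that at the transition state of the difluoromethyl member, 0.40 e. For the carbon that carries the varied group we write down C2 with a charge of 0.17 e at the transition state of the difluoromethyl member and C2 with a charge of 0.19 e at the transition state of the 3,5-difluorophenyl member.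

That leaves the aldehyde oxygen. The charge on O7 at the transition state of the 3,5-difluorophenyl member, -0.39 e, is more positive than that at the transition state of the difluoromethyl member, -0.46 e.

Does the charge on O7 at the transition state go along with the barrier in this pair?

In this pair the lower barrier in electronic energy above the separated molecules at ωB97M-V/def2-TZVP//B3LYP-D3(BJ)/def2-SVP in the gas phase goes with the more negative charge on O7 at the transition state.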